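`COC[N:2]=[N+:6]=[N-:5].COC(=O)C[C:7]#[CH:9]>>COC[n:2]1[n:6][n:5][cH:9][c:7]1CC(=O)OC`

`N#CC[N:2]=[N+:6]=[N-:5].COC(=O)C[C:7]#[CH:9]>>COC(=O)C[c:7]1[n:2](CC#N)[n:6][n:5][cH:9]1`

As drawn, from left to right, either reaction is a 1,3-dipolar cycloaddition of an azide to an alkyne.

The single change between the two structures is the group on N2: the methoxymethyl member carries a methoxymethyl group on that atom, and the cyanomethyl member a cyanomethyl group. N2 is an atom that gains a bond in the reaction. Each group is attached to it through a methylene carbon, and the oxygen of the methoxy group or the carbon of the cyano group is bonded to that methylene. In each member one molecule is an organic azide, a chain of three nitrogens, N2, N6 and N5, with the formal positive charge on N6 and the formal negative charge on N5. The partner is the same in both members: a terminal alkyne with a C7-C9 triple bond, a hydrogen on C9, and on C7 a methylene carbon that links to a methyl ester group. In both members two bonds form, N2-C7 and N5-C9, and none is drawn as breaking. Each product is a triazole, a ring of three nitrogens and two carbons. In that ring the varied group stands on N2, the methylene of the ester stands on the neighbouring C7, and C9 bears its hydrogen.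

The two barriers have the same kind of zero: the separated molecules; electronic energy and the gas phase apply to every barrier here; a gap is called only where it is larger than 1.0 kcal/mol; each structure is the one optimised at B3LYP-D3(BJ)/def2-SVP, whatever the level of its energy.

The methoxymethyl member's barrier stands at 19.8 kcal/mol and the cyanomethyl member's at 18.6 kcal/mol at M06-2X/def2-TZVP: the cyanomethyl member has the lower barrier, by 1.2 kcal/mol.

At ωB97M-V/def2-TZVP the calculation gives 17.1 kcal/mol for the methoxymethyl member and 15.7 kcal/mol for the cyanomethyl member, a gap of 1.4 kcal/mol with the cyanomethyl member as the lower.

The change from M06-2X/def2-TZVP to ωB97M-V/def2-TZVP moves the methoxymethyl member's barrier by -2.7 kcal/mol and the cyanomethyl member's by -2.9 kcal/mol; taken as the cyanomethyl member's barrier less the methoxymethyl member's, the gap is -1.2 kcal/mol at M06-2X/def2-TZVP and -1.4 kcal/mol at ωB97M-V/def2-TZVP, a move of 0.2 kcal/mol.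

Among 510 counted pairs that 385 reactions of the class form, 2.6 kcal/mol is the median size of a barrier's move and 0.1 kcal/mol that of a gap's; eight of ten gaps move by 0.3 kcal/mol or less; 275 of the pairs have a gap that is called at M06-2X/def2-TZVP: at ωB97M-V/def2-TZVP the order is kept in 258 of these, turned round in none and too close to call in 17; the count takes in this pair too.

For a further pair of this class, what the gap is at M06-2X/def2-TZVP serves as the estimate at ωB97M-V/def2-TZVP, and eight of ten stay within 0.3 kcal/mol of that; a barrier by itself moves by 2.6 kcal/mol in the median, at least twice as far as a gap (0.1 kcal/mol); these numbers are on the change of level alone, not on how true either level is.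

For this pair the gap's move is 0.2 kcal/mol: within the 0.3 kcal/mol that covers eight cases of ten; and the order stands: the lower barrier is the cyanomethyl member's at M06-2X/def2-TZVP and at ωB97M-V/def2-TZVP.

How often such an estimate holds was counted on some computed cases of the class; for further cases it may hold less often.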